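The bonds that have to break in `F[C@@H:10]1[CH2:11][C@H:4]2[CH:1]=[CH:3][C@@H:9]1[CH:8]=[CH:5]2>>F[CH:10]=[CH2:11].[cH:4]1[cH:1][cH:3][cH:9][cH:8][cH:5]1` are C4-C11 and C9-C10. The step drawn here, read from left to right, is a retro-Diels-Alder loss of an alkene from a bicyclooctadiene to an arene. The reactant, `F[C@@H:10]1[CH2:11][C@H:4]2[CH:1]=[CH:3][C@@H:9]1[CH:8]=[CH:5]2`, has C4 and C9 as its bridgeheads, each bearing one hydrogen. Three bridges of two carbons join them: C1 and C3, drawn double-bonded, with C1 on C4 and C3 on C9; C5 and C8, also drawn double-bonded, with C5 on C4 and C8 on C9; and the saturated bridge, with C11 on C4 and C10 on C9. C10 bears fluorine and one hydrogen, and C11 is a methylene carbon. No bond forms between atoms that are unbonded in the reactant. The saturated bridge becomes fluoroethene, `[CH2:11]=[CH:10]F`, in which C10-C11 rises to a double bond. C4, C1, C3, C9, C8 and C5 make up the ring of benzene, `c1ccccc1`, with one hydrogen on each carbon. A reaction energy is the difference between the separate, relaxed molecules of the two sides; the energies are electronic, in the gas phase; both levels are run on one set of geometries, from B3LYP-D3(BJ)/def2-SVP. From B3LYP/def2-SVP to B3LYP-D3(BJ)/def2-SVP this step's reaction energy goes from -10.4 kcal/mol to -3.4 kcal/mol; the shift is +7.0 kcal/mol. For this class (149 counted steps), shifts run from +7.2 kcal/mol to +9.4 kcal/mol in eight cases of ten, with a median of +8.0 kcal/mol; among those counted, this step lies under that span. With a further step of this class in hand, the class's rule gives that step's reaction energy at B3LYP-D3(BJ)/def2-SVP as the one at B3LYP/def2-SVP plus 8.0 kcal/mol, give or take 1.4 kcal/mol, that span's farthest reach from its median; such a margin covers the move from one level to the other and says nothing of the error left at the second. On this step: -10.4 kcal/mol plus 8.0 kcal/mol gives -2.4 kcal/mol, where B3LYP-D3(BJ)/def2-SVP gives -3.4 kcal/mol; the difference, 1.0 kcal/mol, is inside the margin; since the margin is the span's longer side, a step beyond the end nearer the median can still lie inside it.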